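What does it take for `O=[C:3]1[CH2:5][CH:9]=[CH:7][C@@H:2](c2ccc(F)cc2)[O:6]1` to lose carbon dioxide, and what does the transition state of that loss look like?

Let us begin with a forecaster who had only the drawings to go on. The first thing the forecaster thought of was the fluorophenyl group on C2, which should decide how the ring would come apart.

Before following that thought, look at the drawing with me. The drawn ring has six atoms. C2 carries the aryl group and is bonded to O6, and C5 is a methylene that links C9 to the carbonyl carbon C3. Two bonds break: C5-C3 and C2-O6. C5-C9, C7-C2 and O6-C3 each rise to a double bond, and C9-C7 drops to a single bond.

As drawn, from left to right, this step is a retro-hetero-Diels-Alder loss of carbon dioxide from a 3,6-dihydro-2-pyranone to a diene.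

Now back to the forecaster. Stretching C2-O6 would leave radical or cationic character at C2, and that character should spread into the aryl ring and the emerging C7-C2 double bond. The forecaster reasoned that C2-O6 would therefore be the leading bond. The forecaster mistook C5, which is both allylic and α to the carbonyl, for an unactivated methylene and expected C5-C3 to stay the shorter of the two bonds at the transition state. The forecaster argued that the barrier should be easier to climb than in an all-carbon ring, because carbon dioxide would have its strong double bonds largely formed by then and the aryl group would cheapen breaking the carbon-oxygen bond. The forecaster concluded that the transition state would be central.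

Now we can turn to the calculation, one question at a time, and the carbon-oxygen bond comes up first. The optimised reactant has C2-O6 measuring 1.44 Å at the reactant end of the path, and the saddle point has C2-O6 measuring 2.27 Å at the transition state. The forecast of 2.25 Å for C2-O6 was 0.02 Å too short, which counts as a hit.

The carbon-carbon bond is the next one to examine. Its story starts from C5-C3 measuring 1.52 Å at the reactant end of the path and arrives at C5-C3 measuring 1.78 Å at the transition state. The forecast of 2.05 Å for C5-C3 was 0.27 Å too long.

Lengths are one view of the saddle point, and the bonding itself is the other. Bond orders are Wiberg bond orders in the IAO basis and charges are IAO charges, at B3LYP-D3(BJ)/def2-SVP. The bond order of C2-O6 at the transition state, 0.22, is smaller than that of C5-C3, 0.61. Among the bonds that end up double, the saddle point has C5-C9 with a bond order of 1.28 at the transition state, C7-C2 with a bond order of 1.40 and O6-C3 with a bond order of 1.52. The ring's drawn double bond appears as C9-C7 with a bond order of 1.47.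

Set those figures against the two ends of the path. There, C2-O6 stands at 76% of its change in bond order, and C5-C3 stands at 37% of its change in bond order. The two breaking bonds have made 56% of their change in bond order on average, with a synchronicity of 0.65 at the transition state. As for the position of the saddle point, the blind forecast that the transition state would be central holds: the saddle point is central.

The charges are worth a glance as well, each beside its starting value. The calculation has -0.34 e on O6 at the reactant end of the path and -0.46 e on O6 at the transition state. For the carbonyl carbon, the pair is 0.52 e on C3 at the reactant end of the path and 0.54 e on C3 at the transition state.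

That leaves the energy, which was your first question. Barriers are counted from the reactant at its lowest located minimum; unless something else is named they are given in electronic energy with zero-point energy, in the gas phase, at ωB97M-V/def2-TZVP//B3LYP-D3(BJ)/def2-SVP. The overall step comes out with a reaction energy of -2.5 kcal/mol in electronic energy with zero-point energy between the separate, relaxed molecules of the two sides at ωB97M-V/def2-TZVP//B3LYP-D3(BJ)/def2-SVP in the gas phase. For the medium, going from the gas phase to a conductor-like polarizable continuum model of acetonitrile at B3LYP-D3(BJ)/def2-SVP, in electronic energy, lowers the barrier, counted from the reactant at its lowest located minimum, by 2.8 kcal/mol. Finally, the climb itself: on the geometries optimised at B3LYP-D3(BJ)/def2-SVP, the saddle point's and those of the minima on both sides, the barrier in electronic energy with zero-point energy above the reactant at its lowest located minimum in the gas phase comes to 34.3 kcal/mol at B3LYP-D3(BJ)/def2-SVP, 33.0 kcal/mol at B3LYP-D3(BJ)/6-31G(d), 37.6 kcal/mol at PBE0-D3(BJ)/def2-TZVP, 43.3 kcal/mol at ωB97X-D/def2-SVP and 42.3 kcal/mol at ωB97M-V/def2-TZVP. The blind forecast of 33.0 kcal/mol for the barrier in electronic energy with zero-point energy above the reactant at its lowest located minimum at ωB97M-V/def2-TZVP//B3LYP-D3(BJ)/def2-SVP in the gas phase was 9.3 kcal/mol too low.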